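The ring of reacting atoms at the saddle point of `Cl[C:1]#[N+:6][O-:8].C[C:9]1=[CH:2]CCCC1=O>>C[C@:9]12C(=O)CCC[C@H:2]1[O:8][N:6]=[C:1]2Cl` has five members: C1, N6, O8, C2 and C9. Three of them, C1, N6 and O8, form the chain of the nitrile oxide `[O-:8][N+:6]#[C:1]Cl`. There C1 carries the chlorine and is triple-bonded to N6, while N6 bears a formal positive charge and O8 a formal negative one. The other two, C9 and C2, are the alkene carbons of the cyclohexenone `C[C:9]1=[CH:2]CCCC1=O`, a six-membered ring with one ketone carbonyl and three methylene groups. C9 carries the methyl group and is attached to the carbonyl carbon; C2 carries one hydrogen and is attached to a methylene carbon.

Two orientations of the chain on the alkene are open, and the product as drawn has the one that joins C1 to C9 and O8 to C2. Two bonds form, then: C1-C9 and O8-C2. C9-C2, the double bond of the starting ring, drops to a single bond, and C1-N6, drawn triple, drops to a double bond. O8-N6 is drawn single on both sides, and in the product neither N6 nor O8 bears a formal charge.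

The result is a new five-membered ring containing oxygen and nitrogen, which shares C9-C2 with the six-membered ring. The chlorine remains on C1, and the ketone is untouched. C9 now has four carbon neighbours: the methyl carbon, the carbonyl carbon, C1 and C2. C2 retains its hydrogen and bears O8, and the product is drawn with defined stereocentres at both atoms. What the structures establish is which atoms end up joined; the height of the barrier to this addition is a matter for the calculation.

No structure was relaxed in a solvent: each number there rests on single points at the gas-phase geometries and is set against the gas phase; energies are electronic, at B3LYP-D3(BJ)/def2-SVP, the barrier counted from the complex of the two partners; 0.5 kcal/mol or less counts as about the same. The calculation gives this addition a barrier of 10.5 kcal/mol in the gas phase. Acetonitrile raises the barrier by 0.3 kcal/mol in the conductor-like model and lowers it by 0.2 kcal/mol in SMD: both count as about the same as in the gas phase. Toluene raises the barrier by 0.2 kcal/mol in the conductor-like model and leaves it unchanged to the tenth of a kcal/mol in SMD: both count as about the same as in the gas phase. Between the two solvents in the conductor-like model the barrier differs by 0.1 kcal/mol, which counts as about the same. Charges are IAO charges. The labelled atoms are the chain atoms C1, N6 and O8 and the alkene carbons C9 and C2 as drawn: C1-C9 and O8-C2 form at them, C9-C2 drops to a single bond, and C1-N6 drops to a double bond. Signs aside, the labelled atoms bear 0.22 e less charge at the transition state than at the reactant end of the path. Take 100 steps computed alike whose labelled atoms bear over 0.10 e less charge, signs aside, at the transition state: acetonitrile in the conductor-like model lowers the barrier in 31 of them, leaves it about the same in 36 and raises it in 33; this step is among the 36 with about the same barrier; in SMD acetonitrile leaves this step's barrier about the same.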